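For the step `CNC(=O)[C:1](/[CH:5]=[CH:2]\[CH:3]=[CH2:4])=[CH2:9]>>CNC(=O)[C:1]1=[CH:5][CH:2]=[CH:3][CH2:4][CH2:9]1`, how far along its path does the saddle point lie, how does that go with the reaction energy, and does this step go with its class?

The one bond that has to be made is C4-C9, between the two methylene ends of the chain, and no bond has to be broken outright: the other five changes are changes of bond order. C3-C2 rises to a double bond. C5-C1 rises to a double bond. C4-C3 drops to a single bond, C2-C5 drops to a single bond and C1-C9 drops to a single bond.

The reactant `[CH2:4]=[CH:3]/[CH:2]=[CH:5]\[C:1](=[CH2:9])C(=O)NC` is an open-chain triene: its carbon chain runs C9, C1, C5, C2, C3, C4, with double bonds between C9 and C1, between C5 and C2, and between C3 and C4. The product `CNC(=O)[C:1]1=[CH:5][CH:2]=[CH:3][CH2:4][CH2:9]1` is a cyclohexadiene with a six-membered ring made of the same six carbons, and its double bonds lie between C1 and C5 and between C2 and C3. The step drawn here, read from left to right, is a 6 pi electrocyclic ring closure.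

No atom enters or leaves, and both structures are drawn neutral. As drawn, the central double bond of the chain is cis, with C1 and C3 on the same side of it. The chain ends, C4 and C9, each carry two hydrogens and no other group, and each remains a methylene group in the ring once C4-C9 closes it. C5, C2 and C3 each bear one hydrogen and nothing else, on both sides of the arrow.

The only substituent on the six carbons is the methylamide group on C1: its carbonyl carbon is bonded to C1, and its nitrogen carries a methyl group and a hydrogen. This group stands one bond away from C9, one of the two atoms of the new bond. The neighbour of the other atom, C4, is C3, which bears only hydrogen. In the product the group stands on C1, a ring carbon of the double bond to C5, and the neighbouring ring atom C9 is a methylene group.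

At B3LYP-D3(BJ)/def2-SVP in the gas phase: electronic energies, counted from the minimum at the reactant end of the path; a bond's progress is the share made of its change in Wiberg bond order between the path's two ends. This step's barrier is 18.5 kcal/mol and its reaction energy -27.5 kcal/mol. The saddle point in numbers: C4-C9 2.29 Å (bond order 0.41). At the saddle point the forming bond has come 40% of its way; its class, 174 steps computed alike, has a median of 40%, with eight of ten from 37% to 41%: this step lies at that median. Of these steps the half with a reaction energy of -22.7 kcal/mol or under has its saddle points at a median of 41%, the other half at 39%: 2 points apart, the more downhill half the further along, but step by step the tie is weak (a correlation of -0.45 between reaction energy and progress; short of -0.50): in this class the two halves do not part clearly; this step is of the more downhill half. Over 87 classes computed alike the classes' saddle points lie at a median of 27% in the most downhill third of the classes, by their median reaction energies (-107.9 kcal/mol to -31.5 kcal/mol), of 39% in the middle third and of 51% in the third at the uphill end (-9.5 kcal/mol to +39.7 kcal/mol); this step's class, at -22.7 kcal/mol, stands in the middle third; for related steps textbooks know this direction, the more downhill the earlier the saddle point, as the Hammond postulate; inside this step's own class, as said, the halves do not show it. On a next step of this step's class allow for 3 points to either side of the class's median: eight of ten or more of its steps lie within that.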